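What sits on the reacting atoms of this step? The reaction as drawn is `[CH2:8]=[N+:2]=[N-:1].CC(C)N(C)[C:6]#[N:4]>>CC(C)N(C)[C:6]1=[N:4][N:1]=[N:2][CH2:8]1`. The diazo compound `[CH2:8]=[N+:2]=[N-:1]` is a chain of three atoms. Its carbon, C8, carries two hydrogens and no other group, a bare methylene end. N2 is the middle nitrogen, with a formal positive charge, and N1 is the terminal nitrogen, with a formal negative charge and no substituent.

The nitrile `CC(C)N(C)[C:6]#[N:4]` offers two reacting atoms, joined by a triple bond. N4 is the terminal nitrogen and has no substituent. C6 is the nitrile carbon and carries one group: an amine nitrogen, unlabelled, which in turn bears a methyl group and an isopropyl group. The atom next to C6 is therefore a nitrogen, and the two alkyl groups stand one atom further out.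

The step drawn here, read from left to right, is a 1,3-dipolar cycloaddition of a diazo compound to a nitrile.

Which new bonds join the two molecules? Two bonds form: C8-C6 and N1-N4. The carbon end of the diazo compound goes to the nitrile carbon, and the terminal nitrogen of the diazo compound goes to the nitrile nitrogen. No bond breaks.

What becomes of the bonds already there? C8-N2, drawn double on the left, drops to a single bond. C6-N4, drawn triple on the left, is drawn double on the right. N2-N1 is drawn double on both sides of the arrow, so the drawing alone shows no change in it. The formal charges on N2 and N1 are gone on the right.

What does the product look like? It is `CC(C)N(C)[C:6]1=[N:4][N:1]=[N:2][CH2:8]1`, a neutral ring of five atoms. Going round it, the atoms are C6, N4, N1, N2 and C8, so three nitrogens stand in a row and the two carbons are bonded to each other. C8 keeps its two hydrogens and now sits between N2 and C6. C6 keeps the amine group, which stays outside the ring.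

What shape do the reacting atoms take on the way? At the saddle point, C8, N2, N1, N4 and C6 form a ring of five atoms.

At B3LYP-D3(BJ)/def2-SVP in the gas phase: electronic energies, counted from the complex of the two partners; a bond's progress is the share made of its change in Wiberg bond order between the path's two ends. The step has a barrier of 26.5 kcal/mol and a reaction energy of -14.7 kcal/mol. The saddle point has C8-C6 at 2.08 Å (bond order 0.39) and N1-N4 at 2.30 Å (bond order 0.26).

The 53 steps of its class, computed alike, have a median of 33% for how far the two forming bonds have come at the saddle point, and eight of ten lie between 28% and 37%; here it is 31% on the mean: this step lies inside that span. Of these steps the half with a reaction energy of -10.0 kcal/mol or under has its saddle points at a median of 31%, the other half at 36%: in this class the bonds have come less far at the saddle points of the more downhill steps; this step is of the more downhill half. Its class beside two others computed alike, in the order of their median reaction energies; each gives that median and the median of how far the bonds have come at the saddle points: a 1,3-dipolar cycloaddition of a nitrile ylide to an alkyne, 69 steps: -89.7 kcal/mol, 17%; an uncatalysed four-centre hydrosilylation of carbon dioxide, 39 steps: -12.1 kcal/mol, 49%; this step's class, 53 steps: -10.0 kcal/mol, 33%.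

Over the steps of this step's class the bond in C8-C6's place is the further along at the saddle point in 55 of every 100, the one in N1-N4's place in 0; in 45 the two are level or no call can be made; for this step no call can be made. In this step's class the bonds have come within 5 points of the class's median in eight of ten or more of the steps: so much to allow for on a next step of the class; less far the more downhill that next step is.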